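How high is the barrier of this step, and what margin do I keep on a further step of its kind?

Look first at the groups on and next to the reacting atoms in the drawing: `C[c:2]1[cH:4]o[c:7](N)[c:5]1O>>C[C:2]1=[C:5](O)[C@@:7]2(N)O[C@H:4]21`. The steps of one class all share one pattern of changing bonds between the same elements; in this step a carbon-carbon bond forms, an aromatic carbon-carbon bond becomes a double bond, two aromatic carbon-carbon bonds become single bonds and two aromatic carbon-oxygen bonds become single bonds; the members are steps that start from one molecule, taken from a public data set and computed anew. For the class it counts which bonds change and which of them share an atom, nothing else in the molecule; no member has more than 10 non-hydrogen atoms.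

The reactant is a single five-membered aromatic ring of four carbons and one oxygen. C7 carries the amino group and is bonded to the ring oxygen. Its neighbour C5 carries the hydroxyl group, and C2 carries the methyl group. C4 carries one hydrogen and is the other carbon bonded to the ring oxygen. C7 and C4 flank that oxygen and share no bond in the reactant.

In the step, the new bond C7-C4 forms across the ring. C7-C5 drops to a single bond, C2-C4 drops to a single bond, and C5-C2 rises to a double bond.

The product has two rings that share one carbon-carbon bond: a three-membered ring holding the oxygen, and a four-membered ring of carbons with one double bond. The shared bond is C7-C4. C7 now has four single bonds, to the amino nitrogen, the oxygen, C5 and C4. C4 has four as well, to its hydrogen, the oxygen, C2 and C7.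

B3LYP-D3(BJ)/def2-SVP, gas phase, for energies, geometries and harmonic frequencies alike; in this class one molecule passes through the saddle point, and both barriers count from the minimum at the reactant end of the path. No vibration is ever at rest; what all of them keep at absolute zero is the zero-point energy, and its change enters the barrier. This step's barrier goes from 84.1 kcal/mol in electronic energy to 81.8 kcal/mol with zero-point energy: by -2.3 kcal/mol. Among 57 steps of this class the correction runs from -3.2 kcal/mol to -2.1 kcal/mol in four cases of five, with -2.8 kcal/mol as its median; the step told here lies inside that range. A margin of 0.7 kcal/mol around the electronic barrier less 2.8 kcal/mol took in at least four in five of these steps: keep it for a further step. Checked on this step itself: 81.3 kcal/mol from the rule, 81.8 kcal/mol from the calculation, a distance of 0.5 kcal/mol, inside the margin.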